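`[CH:9]#[N+:3][S-:1].CO[C:8]1=[CH:4]CCC1=O>>CO[C@:8]12C(=O)CC[C@H:4]1[CH:9]=[N:3][S:1]2`

`[CH:9]#[N+:3][S-:1].C[C:8]1=[CH:4]CCC1=O>>C[C@:8]12C(=O)CC[C@H:4]1[CH:9]=[N:3][S:1]2`

The pair shown is made of two reactions of a single class: from left to right as drawn, a 1,3-dipolar cycloaddition of a nitrile sulfide to an alkene each time.

One change between the two structures: the methoxy group on C8 in the methoxy member is a methyl group on C8 in the methyl member. Left-hand side, both members: the nitrile sulfide, with C9 carrying one hydrogen and a triple bond to N3, N3 formally positive and S1 formally negative, plus a cyclopentenone whose ring double bond runs C8-C4. Right-hand side, both members: one bicyclic molecule with no formal charges, a new five-membered ring fused onto the original five-membered ketone ring. Two bonds form: C9-C4 and S1-C8. S1, N3, C9, C4 and C8 make up the new ring, and C4-C8 is the shared edge. C4-C8 drops to a single bond. C9-N3 is drawn triple on the left-hand side and double on the right-hand side. No bond between two atoms is gone from the drawing. Note on the group: on both sides it sits directly on C8, an atom whose bonds change. On the left, C8 is a ring alkene carbon; on the right, it is a ring-fusion carbon with S1 as a new neighbour.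

Lower means more negative or less positive, and a lower member is named only where the two differ by more than 1.0 kcal/mol; the reaction energies compared are electronic ones, from the single level B3LYP-D3(BJ)/def2-SVP; in the solvent model no structure is relaxed again: reactants and products stand as optimised in the gas phase; either member's reaction energy is a difference between the separate, relaxed molecules of the two sides: right-hand side less left-hand side.

For the reaction energy in the gas phase the calculation returns -40.6 kcal/mol for the methoxy member and -40.9 kcal/mol for the methyl member: a difference of 0.3 kcal/mol, too close to call.

In a conductor-like polarizable continuum model of acetonitrile, -35.6 kcal/mol is computed as the reaction energy of the methoxy member, -38.1 kcal/mol as that of the methyl member; the two differ by 2.5 kcal/mol, with the methyl member the lower.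

Subtracting the methoxy member's reaction energy from the methyl member's gives the energy of a formal exchange: the methyl member's reaction forwards, the methoxy member's backwards.

On going from the gas phase to the conductor-like model of acetonitrile the reaction energy of the methoxy member shifts by +5.0 kcal/mol, the one of the methyl member by +2.8 kcal/mol: the difference goes from -0.3 kcal/mol to -2.5 kcal/mol, a change of 2.2 kcal/mol.

Within the class (1,131 counted pairs from 621 reactions), a reaction energy shifts by 2.7 kcal/mol in the median, a difference by 0.8 kcal/mol (sizes only); eight in ten differences change by 1.6 kcal/mol at most; of 879 pairs with a lower member in the gas phase, that member is still the lower in the conductor-like model of acetonitrile in 811, the other one in 2, and the call is too close in 66; this pair was itself counted.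

Looking ahead to the next pair of this class, the difference in the gas phase is kept as the estimate in the conductor-like model of acetonitrile, with 1.6 kcal/mol either way covering eight cases out of ten; the ranking is kept in 811 of 879 ranked pairs; one reaction energy alone shifts by 2.7 kcal/mol in the median, at least double the 0.8 kcal/mol of a difference; whether the continuum model is right in itself, these counts do not say.

Carried over unchanged, this pair's difference would be off by 2.2 kcal/mol, outside the 1.6 kcal/mol allowed; the call is too close in the gas phase; in the conductor-like model of acetonitrile the lower reaction energy belongs to the methyl member.

How often such an estimate holds was counted on some computed cases of the class; for further cases it may hold less often.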